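`COC(OC)[C@@:9]1(C)[CH2:3][O:2][C:6]1=O`

The bonds to be made and broken here run between the atoms labelled C9, C6, C3 and O2: `COC(OC)[C@@:9]1(C)[CH2:3][O:2][C:6]1=O>>COC(OC)[C:9](C)=[CH2:3].O=[C:6]=[O:2]`. The step drawn here, read from left to right, is a loss of carbon dioxide from a beta-lactone ([2+2] cycloreversion to an alkene).

What stands on each side? The left side holds one molecule, `COC(OC)[C@@]1(C)COC1=O`, a four-membered ring of three carbons and one oxygen, with a carbonyl group as one of the ring carbons. The right side holds two molecules: the alkene `C=C(C)C(OC)OC` and carbon dioxide `O=C=O`.

Which bonds are gone on the product side? C9-C6 breaks, parting the substituted ring carbon from the carbonyl carbon. C3-O2 breaks, parting the methylene carbon from the ring oxygen. Two pairs of atoms remain joined: C9 with C3, and O2 with C6.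

Which bonds are new? C9-C3 rises to a double bond, the one of the alkene. O2-C6 rises to a double bond, and C6 now stands as the carbon of carbon dioxide, its carbonyl oxygen being the other oxygen of that molecule.

What sits at the reacting atoms? C9 carries a methyl group and a dimethoxymethyl group, and as drawn it is a stereocentre in the lactone; in the alkene it is none. C3 carries two hydrogens and becomes the methylene end of the alkene.

For both reaction energies the reactant side's energy is taken off the product side's: a difference between the separate, relaxed molecules of the two sides; throughout this class one molecule becomes two; everything here is at B3LYP-D3(BJ)/def2-SVP in the gas phase, the geometries and harmonic frequencies too. In electronic energy the reaction energy is -9.6 kcal/mol, with zero-point energy -12.7 kcal/mol: this step's correction comes to -3.1 kcal/mol. The correction is a change in zero-point energy, the energy that every vibration keeps even at absolute zero: one molecule ends as two, so some vibrations have turned into free motion, and the product side holds less zero-point energy. Class aside, over 8,144 computed steps in which one molecule becomes two, none larger than 24 non-hydrogen atoms, the corrections have their median at -3.8 kcal/mol; -5.0 kcal/mol to -2.4 kcal/mol holds four in five; for a step whose class is not counted, that gives: electronic reaction energy less 3.8 kcal/mol, margin 1.4 kcal/mol. For the 172 steps counted in this class alone the correction has a median of -2.6 kcal/mol and spans -3.2 kcal/mol to -2.3 kcal/mol in four cases of five; the step told here stands inside that range. Knowing the class sharpens the estimate: take 2.6 kcal/mol off the electronic reaction energy of a further step to reach the one with zero-point energy, margin 0.6 kcal/mol (how far that range reaches from its median); the two margins come from how far the corrections scatter; the error of the level itself is in neither. On this step the coarser rule gives -13.4 kcal/mol against -12.7 kcal/mol computed: 0.7 kcal/mol apart, inside the coarser rule's margin of 1.4 kcal/mol. Worked with the class's median, -9.6 kcal/mol less 2.6 kcal/mol comes to -12.2 kcal/mol, 0.5 kcal/mol from the computed -12.7 kcal/mol, inside the class's margin of 0.6 kcal/mol; the nearer estimate is the class's.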